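The bonds to make and break stand in the drawing, `C[Se@:4](=[O:8])[CH2:9][CH2:5]C(=O)C(F)(F)F>>C[Se:4][OH:8].O=C(C(F)(F)F)[CH:5]=[CH2:9]`: H5-O8 forms, H5-C5 breaks and C9-Se4 breaks. As drawn, from left to right, this step is a selenoxide syn elimination.

What is the starting molecule? Se4 is a selenium atom drawn as a stereocentre, and it carries a methyl group, O8 and the methylene carbon C9. C9 is joined to C5, a second methylene carbon, which carries H5, one further hydrogen and a carbonyl group. The carbonyl carbon bears a trifluoromethyl group.

Where does the hydrogen go? H5 passes from C5 to O8, and Se4-O8 drops to a single bond. One product has Se4 bonded to the methyl group and to O8, which now carries the former H5.

What becomes of the carbon chain? C5-C9 rises to a double bond. The second product is a vinyl ketone with the trifluoromethyl group on its carbonyl carbon.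

What shape do the reacting atoms take at the saddle point? H5, C5, C9, Se4 and O8 form a ring of five atoms there. The shape is s-trans: the carbonyl group on C5 has its oxygen on the side of its bond to C5 away from the forming double bond C5-C9.

The level is B3LYP-D3(BJ)/def2-SVP throughout, and the kind of energy is electronic; a solvent model enters by single points alone, on the geometries optimised in the gas phase; every barrier is taken from the reactant at its lowest located minimum. In a conductor-like polarizable continuum model of acetonitrile this step's barrier is 14.4 kcal/mol; in the SMD (solvation model based on density) continuum model of acetonitrile it is 14.0 kcal/mol: the change of model shifts the barrier by -0.4 kcal/mol. Among the steps counted for the class, 148 in all, the same change of model shifts the barrier by -0.4 kcal/mol in the median, and by -0.7 kcal/mol to -0.1 kcal/mol in eight of ten; this step belongs to those counted and lies within that span. As for a further step of this class, the class's rule gives that step's barrier in the SMD model of acetonitrile as the one in the conductor-like model of acetonitrile less 0.4 kcal/mol, the margin being 0.3 kcal/mol (so far does the span reach from its median); the margin speaks of the shift alone and leaves open whether either model is right; the margin of this class is larger than half of its median shift (0.3 kcal/mol against 0.4 kcal/mol): in eight of ten counted steps the barrier shifts the same way, by -0.7 kcal/mol at one end and -0.1 kcal/mol at the other, so the class gives the direction and not the size. For the step at hand, 14.4 kcal/mol less 0.4 kcal/mol gives 14.0 kcal/mol, the very value computed in the SMD model of acetonitrile, to the tenth; the barrier in the conductor-like model of acetonitrile, left as it is, lies 0.4 kcal/mol from the value computed in the SMD model of acetonitrile.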